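`C/[CH:7]=[CH:6]/[CH2:1][SiH2:2]c1cccc(Cl)c1`

Si2-C7 has to be made and Si2-C1 has to be broken, and the reaction as drawn puts both on one silicon atom: `C/[CH:7]=[CH:6]/[CH2:1][SiH2:2]c1cccc(Cl)c1>>C[C@@H:7]([CH:6]=[CH2:1])[SiH2:2]c1cccc(Cl)c1`. The step drawn here, read from left to right, is a 1,3-silyl shift of an allylsilane.

The reactant is one neutral molecule. Its silicon, Si2, carries two hydrogens, a methylene carbon, C1, and a benzene ring. That ring bears one chlorine, placed meta to silicon, and it stays on Si2 in both structures. From C1 the chain continues to C6, and C6 is double-bonded to C7. C7 bears one hydrogen and a methyl group, and the double bond is drawn trans, with C1 and the methyl group on opposite sides. C1 is thus a saturated carbon with two hydrogens, joined to silicon and to C6, while C6 and C7 are the two alkene carbons, each with one hydrogen. Silicon stands at one end of the three-carbon chain C1, C6, C7, and the new bond goes to the other end of that chain. Si2-C7 forms and Si2-C1 breaks. C1-C6 rises to a double bond, and C6-C7 drops to a single bond. No hydrogen changes its place, and the methyl group, the chlorine and the two hydrogens on silicon take no part in the bond changes as drawn. In the product, C7 is a stereocentre, drawn with one configuration, and bears silicon, methyl, hydrogen and a vinyl group, in which C6 is double-bonded to a terminal methylene, C1.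

Barriers from the reactant at its lowest located minimum, in electronic energy, in the gas phase, on geometries optimised at B3LYP-D3(BJ)/def2-SVP. This step's barrier reads 49.5 kcal/mol at B3LYP-D3(BJ)/def2-SVP and 46.1 kcal/mol at ωB97M-V/def2-TZVP, a move by -3.4 kcal/mol. The 138 steps of its class computed alike show -1.5 kcal/mol in the median for that change, eight of ten between -2.7 kcal/mol and 0.0 kcal/mol: this step lies under the lower end of that span. What to allow for on a next step of this class computed alike: 1.5 kcal/mol around the barrier at B3LYP-D3(BJ)/def2-SVP with the class's median added, as in eight of ten or more of these steps. On this step itself 49.5 kcal/mol with the median added gives 48.0 kcal/mol, 1.9 kcal/mol from the 46.1 kcal/mol at ωB97M-V/def2-TZVP: outside that allowance; without the median added the miss is 3.4 kcal/mol; this step is one of the 138 steps counted.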